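Which bonds have to be made in `[CH2:1]=[N+:2]=[N-:3].CC(C)(C)O[CH:6]=[C:5](C)C>>CC(C)(C)O[C@H:6]1[N:3]=[N:2][CH2:1][C:5]1(C)C`, and which have to give way? C1-C5 and N3-C6 are the two that form, and they close a five-membered ring of C1, N2, N3, C6 and C5. Nothing breaks outright as drawn: C1-N2 drops to a single bond, and C5-C6 drops to a single bond. The tert-butoxy group stands on C6, and two methyl groups stand on C5.

As drawn, from left to right, this step is a 1,3-dipolar cycloaddition of a diazo compound to an alkene.

Before trusting any barrier, a sceptic asks where its structures came from. The saddle point, where the reacting atoms form a ring of five atoms, was optimised at B3LYP-D3(BJ)/def2-SVP, and so were the minima on both sides. Every other level here is a single point on those geometries. Two questions stay open. How high is the saddle point at the geometry's own level? And what number does each other level attach to it?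

For what follows, energies are given in electronic energy at B3LYP-D3(BJ)/def2-SVP in the gas phase and a barrier is counted from the separated molecules, unless something else is named. The geometry's own level yields a barrier that comes to 17.5 kcal/mol above the separated molecules, in electronic energy at B3LYP-D3(BJ)/def2-SVP in the gas phase. What does the level stripped of its dispersion term give? The single point there carries a barrier that comes to 25.4 kcal/mol above the separated molecules, in electronic energy at B3LYP/def2-SVP//B3LYP-D3(BJ)/def2-SVP in the gas phase. And with the dispersion term kept, on another basis set? This calculation arrives at a barrier that comes to 20.0 kcal/mol above the separated molecules, in electronic energy at B3LYP-D3(BJ)/def2-TZVP//B3LYP-D3(BJ)/def2-SVP in the gas phase. What of another functional on another basis set? That last single point carries a barrier that comes to 19.6 kcal/mol above the separated molecules, in electronic energy at M06-2X/6-31G(d)//B3LYP-D3(BJ)/def2-SVP in the gas phase.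

A barrier is only one end of the question: what separates the two sides of the step? The geometry's own level has a reaction energy of -31.3 kcal/mol between the separate, relaxed molecules of the two sides, in electronic energy at B3LYP-D3(BJ)/def2-SVP in the gas phase. The level stripped of its dispersion term has a reaction energy of -23.8 kcal/mol between the separate, relaxed molecules of the two sides, in electronic energy at B3LYP/def2-SVP//B3LYP-D3(BJ)/def2-SVP in the gas phase. The other basis set brings a reaction energy of -26.8 kcal/mol between the separate, relaxed molecules of the two sides, in electronic energy at B3LYP-D3(BJ)/def2-TZVP//B3LYP-D3(BJ)/def2-SVP in the gas phase. The other functional brings a reaction energy of -41.6 kcal/mol between the separate, relaxed molecules of the two sides, in electronic energy at M06-2X/6-31G(d)//B3LYP-D3(BJ)/def2-SVP in the gas phase.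

Now the barriers again, each measured against the geometry's own level. What exactly does the dispersion term contribute? At B3LYP-D3(BJ)/def2-SVP, in electronic energy, the D3(BJ) dispersion term lowers the barrier, counted from the separated molecules, by 7.9 kcal/mol. For the other basis set, set against B3LYP-D3(BJ)/def2-SVP, B3LYP-D3(BJ)/def2-TZVP//B3LYP-D3(BJ)/def2-SVP raises the barrier, counted from the separated molecules, by 2.5 kcal/mol; both barriers are in electronic energy in the gas phase. For the other functional, set against B3LYP-D3(BJ)/def2-SVP, M06-2X/6-31G(d)//B3LYP-D3(BJ)/def2-SVP raises the barrier, counted from the separated molecules, by 2.1 kcal/mol; both barriers are in electronic energy in the gas phase. Outside that comparison, ωB97M-V/def2-TZVP, which benchmarks usually find more accurate, gives this step a barrier of 21.6 kcal/mol and a reaction energy of -38.1 kcal/mol on the same geometries.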